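Bonds to make and break in `COc1ccc([C@H:1]([CH2:7][CH:5]=[CH2:6])[CH:9]=[CH2:8])cc1>>COc1ccc(/[CH:1]=[CH:9]/[CH2:8][CH2:6][CH:5]=[CH2:7])cc1`: C6-C8 forms, C7-C1 breaks. Reading the drawing atom by atom, C1 carries the methoxyphenyl ring and two arms, C9-C8 as a vinyl arm and C7-C5-C6 as an allyl arm. The two methylene ends that have to meet are C6 and C8. The drawn double bonds move as well: C6-C5 drops to a single bond, C9-C8 drops to a single bond, C5-C7 rises to a double bond, C1-C9 rises to a double bond. C1 is a stereocentre on the left and a plain alkene carbon on the right, with the aryl ring still on it. The step drawn here, read from left to right, is a Cope rearrangement.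

Where the structures come from: the saddle point and the minima on both sides were optimised at B3LYP-D3(BJ)/def2-SVP, and every other level below is a single point on those geometries. At the saddle point the reacting atoms form a ring of six atoms, a chair.

Open questions for these notes. How high is the barrier from the reactant, and what is the energy of the step end to end? How far do those two numbers differ from one level to the next?

Here the level is B3LYP-D3(BJ)/def2-SVP in the gas phase, energies are told in electronic energy and a barrier is measured from the reactant at its lowest located minimum, save where something else is named. Starting from there, the calculation gives a 28.0 kcal/mol barrier at B3LYP-D3(BJ)/def2-SVP in the gas phase, in electronic energy, above the reactant at its lowest located minimum. Reactant to product, the step comes out with a reaction energy of -6.0 kcal/mol at B3LYP-D3(BJ)/def2-SVP in the gas phase, in electronic energy, between the reactant and the product, each at its lowest located minimum.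

Now the single points, one functional at a time. The first stop is a 32.7 kcal/mol barrier at M06-2X/6-311+G(d,p)//B3LYP-D3(BJ)/def2-SVP in the gas phase, in electronic energy, above the reactant at its lowest located minimum. For the whole step this one has a reaction energy of -3.8 kcal/mol at M06-2X/6-311+G(d,p)//B3LYP-D3(BJ)/def2-SVP in the gas phase, in electronic energy, between the reactant and the product, each at its lowest located minimum. Worth writing down the shift as well: from B3LYP-D3(BJ)/def2-SVP to M06-2X/6-311+G(d,p)//B3LYP-D3(BJ)/def2-SVP the barrier, counted from the reactant at its lowest located minimum, rises by 4.7 kcal/mol; both barriers are in electronic energy in the gas phase.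

Next functional, same basis set: here the calculation has a 35.8 kcal/mol barrier at ωB97X-D/6-311+G(d,p)//B3LYP-D3(BJ)/def2-SVP in the gas phase, in electronic energy, above the reactant at its lowest located minimum. The step end to end stands at a reaction energy of -3.7 kcal/mol at ωB97X-D/6-311+G(d,p)//B3LYP-D3(BJ)/def2-SVP in the gas phase, in electronic energy, between the reactant and the product, each at its lowest located minimum. Shift for this one: from B3LYP-D3(BJ)/def2-SVP to ωB97X-D/6-311+G(d,p)//B3LYP-D3(BJ)/def2-SVP the barrier, counted from the reactant at its lowest located minimum, rises by 7.8 kcal/mol; both barriers are in electronic energy in the gas phase.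

Then the functional stays and the basis set changes, which brings a 35.6 kcal/mol barrier at ωB97X-D/def2-SVP//B3LYP-D3(BJ)/def2-SVP in the gas phase, in electronic energy, above the reactant at its lowest located minimum. Reactant to product, that pairing has a reaction energy of -4.8 kcal/mol at ωB97X-D/def2-SVP//B3LYP-D3(BJ)/def2-SVP in the gas phase, in electronic energy, between the reactant and the product, each at its lowest located minimum. And the shift to keep beside the other two: from B3LYP-D3(BJ)/def2-SVP to ωB97X-D/def2-SVP//B3LYP-D3(BJ)/def2-SVP the barrier, counted from the reactant at its lowest located minimum, rises by 7.6 kcal/mol; both barriers are in electronic energy in the gas phase.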